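`C/[C:1]([C:5]#N)=[CH:2]/[CH:8]=O`

A: The ring in which the bonds change has four atoms at the saddle point: C1, C2, C8 and C5. Here is the step, `C/[C:1]([C:5]#N)=[CH:2]/[CH:8]=O>>C[C:1]#[CH:2].N#[C:5][CH:8]=O`.

B: Take me through it from the drawn reactant.

A: In `C/[C:1]([C:5]#N)=[CH:2]/[CH:8]=O` the carbon C1 bears a methyl group and the cyano carbon C5. Its alkene neighbour C2 bears the aldehyde carbon C8. C1-C5 breaks and C8-C2 breaks. C8-C5 forms, and the cyano group ends up on the aldehyde carbon.

B: And what remains of the alkene?

A: C1-C2 is drawn double in the reactant and triple in `C[C:1]#[CH:2]`. The other fragment is `N#[C:5][CH:8]=O`. One molecule gives two.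

B: Two bonds break, one bond forms. How high is the saddle point, and how far does that number depend on the level chosen?

A: A convention comes ahead of any energy: unless something else is named, an energy here is an electronic energy at B3LYP-D3(BJ)/def2-SVP in the gas phase, and a barrier is counted from the minimum at the reactant end of the path. The saddle point and the minima on both sides were optimised at B3LYP-D3(BJ)/def2-SVP; every other level is a single point on those structures.

B: Start with the geometry's own level, then.

A: There the calculation finds a 94.4 kcal/mol barrier in electronic energy above the minimum at the reactant end of the path at B3LYP-D3(BJ)/def2-SVP in the gas phase. For the two ends of the path it has a reaction energy of 47.1 kcal/mol in electronic energy between the minima at the two ends of the path at B3LYP-D3(BJ)/def2-SVP in the gas phase.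

B: What comes out at the level with the same name apart from the dispersion term?

A: That single point yields a 94.5 kcal/mol barrier in electronic energy above the minimum at the reactant end of the path at B3LYP/def2-SVP//B3LYP-D3(BJ)/def2-SVP in the gas phase. As for the shift, going from B3LYP-D3(BJ)/def2-SVP to B3LYP/def2-SVP//B3LYP-D3(BJ)/def2-SVP, in electronic energy in the gas phase, moves the barrier, counted from the minimum at the reactant end of the path, by 0.1 kcal/mol, which counts as about the same. The products come with a reaction energy of 45.9 kcal/mol in electronic energy between the minima at the two ends of the path at B3LYP/def2-SVP//B3LYP-D3(BJ)/def2-SVP in the gas phase.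

B: Now the two levels with the other basis set. Which one do you take next?

A: Computed next is a 93.5 kcal/mol barrier in electronic energy above the minimum at the reactant end of the path at M06-2X/def2-TZVP//B3LYP-D3(BJ)/def2-SVP in the gas phase. Against the geometry's own level, going from B3LYP-D3(BJ)/def2-SVP to M06-2X/def2-TZVP//B3LYP-D3(BJ)/def2-SVP, in electronic energy in the gas phase, moves the barrier, counted from the minimum at the reactant end of the path, by 0.9 kcal/mol, which counts as about the same. Beside it stands a reaction energy of 41.5 kcal/mol in electronic energy between the minima at the two ends of the path at M06-2X/def2-TZVP//B3LYP-D3(BJ)/def2-SVP in the gas phase.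

B: And the remaining level?

A: Its single points return a 93.6 kcal/mol barrier in electronic energy above the minimum at the reactant end of the path at ωB97M-V/def2-TZVP//B3LYP-D3(BJ)/def2-SVP in the gas phase, along with a reaction energy of 42.7 kcal/mol in electronic energy between the minima at the two ends of the path at ωB97M-V/def2-TZVP//B3LYP-D3(BJ)/def2-SVP in the gas phase.

B: What is the shift of the barrier there?

A: Going from B3LYP-D3(BJ)/def2-SVP to ωB97M-V/def2-TZVP//B3LYP-D3(BJ)/def2-SVP, in electronic energy in the gas phase, moves the barrier, counted from the minimum at the reactant end of the path, by 0.8 kcal/mol, which counts as about the same.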